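`COC(=O)[C:4](C#N)=[N+:2]=[N-:5].O=[N+]([O-])[CH:7]=[CH2:1]`

The ring in which the bonds change holds five reacting atoms at the saddle point, C4, N2, N5, C1 and C7, and these atoms come from the two molecules of `COC(=O)[C:4](C#N)=[N+:2]=[N-:5].O=[N+]([O-])[CH:7]=[CH2:1]>>COC(=O)[C@@:4]1(C#N)[N:2]=[N:5][CH2:1][C@@H:7]1[N+](=O)[O-]`. The step drawn here, read from left to right, is a 1,3-dipolar cycloaddition of a diazo compound to an alkene. The diazo compound, `COC(=O)[C:4](C#N)=[N+:2]=[N-:5]`, is methyl cyanodiazoacetate. Its carbon C4 carries a methyl ester group and a cyano group, and a double bond joins it to N2. As drawn, N2 bears a formal positive charge and is joined to the terminal N5, which bears a formal negative charge. The alkene, `[CH2:1]=[CH:7][N+](=O)[O-]`, is nitroethene. Its carbon C7 carries the nitro group and one hydrogen, while C1 is a methylene end with two hydrogens. Neither molecule contains a ring as drawn. Two bonds form in the step. C4-C7 joins the substituted carbon of the diazo compound to the nitro-bearing carbon of the alkene, and N5-C1 joins the terminal nitrogen to the methylene end. C4-N2 drops to a single bond, and C7-C1 drops to a single bond. N2-N5 is drawn as a double bond on both sides of the arrow. The ester, cyano and nitro groups keep their own bonds as drawn. The product, `COC(=O)[C@@:4]1(C#N)[N:2]=[N:5][CH2:1][C@@H:7]1[N+](=O)[O-]`, contains a new five-membered ring of three carbons and two nitrogens, and the formal charges of the diazo unit are gone. Two stereocentres are drawn in it: C4 bears the ester and cyano groups, and C7 bears the nitro group and one hydrogen. Counted from the separated molecules; in this class two molecules meet at the saddle point; all at B3LYP-D3(BJ)/def2-SVP in the gas phase, the geometries and harmonic frequencies too. Added here is the change in zero-point energy, the energy that a molecule's vibrations keep even at absolute zero. The barrier goes from 15.8 kcal/mol in electronic energy to 16.9 kcal/mol with zero-point energy: by +1.1 kcal/mol. 641 reactions counted for the class: a median correction of +1.6 kcal/mol, four in five between +1.2 kcal/mol and +2.0 kcal/mol. Adding 1.6 kcal/mol to the electronic barrier of each of these reactions gave the one with zero-point energy to within 0.4 kcal/mol in at least four cases in five: the margin to keep. This reaction's own sum, 17.4 kcal/mol, misses the computed 16.9 kcal/mol by 0.5 kcal/mol: outside the margin.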